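What did the forecaster think first, on seeing `C[C:6](=O)[N:8](C)/[CH:3]=[N:2]/c1cccc(C#N)c1>>C[C:6](=O)[N:2](c1cccc(C#N)c1)/[CH:3]=[N:8]/C`? Before you answer, read the drawing with me. As drawn, from left to right, this step is a 1,3-shift of an acyl group between the two nitrogens of an amidine. On the left, the acetyl carbon C6 is bonded to N8, the nitrogen that also carries a methyl group. C3 links N8 to N2, and N2 carries the aryl ring with its cyano group in the meta position. On the right, C6 is bonded to N2 and the methyl group stays on N8. So C6-N8 breaks and C6-N2 forms, while N8-C3 rises to a double bond and C3-N2 drops to a single bond.

Now back to that first thought. The forecaster pictured C6 bound partly to both nitrogens at once, in a four-membered cyclic arrangement. What would that cost? The forecaster reasoned that the reactant would have to give up its amide character before the new bond was worth anything. The forecaster argued that such a shift should cost more than a simple nucleophilic addition to a carbonyl. And the ring on N2? The forecaster thought the cyano-bearing ring would draw electron density from N2. That should make N2 a poorer nucleophile and should push the barrier up compared with migration between two alkyl-bearing nitrogens. The forecaster judged that the push-pull character of the amidine would keep the step from being prohibitive.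

What about the look of the transition state? The forecaster reasoned that the two sides were nearly symmetric in bonding, so the transition state should sit near the middle. A weaker nucleophile should leave the forming bond lagging slightly. The forecaster expected C6-N2 to come out a little longer than C6-N8 at the transition state.

Now open the calculation. Is there one saddle point between the two sides? The optimised structure has a single imaginary frequency of 318i cm-1. How high does it stand? Barriers are counted from the reactant at its lowest located minimum; unless something else is named they are given in electronic energy, in the gas phase, at ωB97M-V/def2-TZVP//B3LYP-D3(BJ)/def2-SVP. The calculation gives a 40.6 kcal/mol barrier in electronic energy above the reactant at its lowest located minimum at ωB97M-V/def2-TZVP//B3LYP-D3(BJ)/def2-SVP in the gas phase. The blind forecast of 30.0 kcal/mol for the barrier in electronic energy above the reactant at its lowest located minimum at ωB97M-V/def2-TZVP//B3LYP-D3(BJ)/def2-SVP in the gas phase came out 10.6 kcal/mol too low. What about the two ends of the step? Next comes a 5.0 kcal/mol reaction energy in electronic energy between the separate, relaxed molecules of the two sides at ωB97M-V/def2-TZVP//B3LYP-D3(BJ)/def2-SVP in the gas phase.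

Now the bonds, one at a time, beginning with the one that must break. You start from a C6-N8 distance of 1.42 Å at the reactant end of the path. Then comes a C6-N8 distance of 1.81 Å at the transition state. For this breaking bond, the forecast of 1.88 Å for C6-N8 came out 0.07 Å too long, which counts as a hit. And the bond that must form? Read it from the other side, where you meet a C6-N2 distance of 1.42 Å at the product end of the path. The computed geometry then has a C6-N2 distance of 1.78 Å at the transition state. The forecast of 1.95 Å for C6-N2 came out 0.17 Å too long.

Now the electrons. The bond orders are of Wiberg's kind, in the IAO basis and the charges are IAO charges, at B3LYP-D3(BJ)/def2-SVP. Where does the charge sit? For the migrating carbon you read C6 with a charge of 0.43 e at the reactant end of the path, then C6 with a charge of 0.46 e at the transition state. Beside it you have N8 with a charge of -0.15 e at the reactant end of the path, then N8 with a charge of -0.22 e at the transition state. For the other nitrogen you have N2 with a charge of -0.32 e at the reactant end of the path, then N2 with a charge of -0.24 e at the transition state.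

How far has each bond come? Around C6 the calculation shows a C6-N2 bond order of 0.53 and a C6-N8 bond order of 0.50. Around C3 you see an N8-C3 bond order of 1.54 and a C3-N2 bond order of 1.36. And the motion across the saddle? Of the stretching of the two forming and breaking bonds in the imaginary mode, C6-N8 makes up 60%. What share of the way have the two bonds covered? C6-N2 has covered 49% of the way to its product bond order at the transition state. C6-N8 has covered 54% of the way to its product bond order. On average the two forming and breaking bonds stand at 51% of their change in bond order. On the look of the transition state, the blind forecast that the transition state would be central holds: the saddle point is central.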